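`FC(F)(F)[C:7]([CH:3]=[CH2:8])=[CH2:6].N#C/[CH:2]=[CH:4]/Cl`

I start where the forecaster started: it pictured a single cycloaddition event, with both new bonds made across one saddle point. To the forecaster, the trifluoromethyl group would drain the four-carbon partner. It reasoned that the cyano group would drain the alkene as well. It thought that the chlorine would do nothing to repair this. The forecaster concluded that the usual stabilisation between the two molecules should be weak, and that the barrier should therefore stand above that of the unsubstituted parent addition.

Next, the lengths. The forecaster judged C4 to be the more electrophilic end of the alkene, being the carbon that carries chlorine. It reasoned that C6 would be the less deactivated terminus once bonding sets in. So C6-C4 was expected to be the tighter contact. The forecaster argued that charge gathering at C2 would spread into the cyano group, and that C8-C2 should for that reason stay wider. It expected both distances to lie in the range usual for such additions. With both bonds short of formation yet developing, the forecaster pictured a saddle point in the middle of the path.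

Now I go through it myself, structures first. I fix the names: partner A is `[CH2:8]=[CH:3][C:7](=[CH2:6])C(F)(F)F`, which bears C3, C6, C7 and C8, and partner B is `N#C/[CH:2]=[CH:4]/Cl`, which bears C2 and C4. The labelled reaction is `FC(F)(F)[C:7]([CH:3]=[CH2:8])=[CH2:6].N#C/[CH:2]=[CH:4]/Cl>>N#C[C@@H:2]1[CH2:8][CH:3]=[C:7](C(F)(F)F)[CH2:6][C@H:4]1Cl`. I read the bonds off the drawing. C8-C2 forms. C6-C4 forms. That closes a cyclohexene. C3-C7 rises to a double bond. C8-C3 drops to a single bond, C7-C6 drops to a single bond, and C2-C4 drops to a single bond. At the saddle point the reacting atoms make a ring of six, and the approach I follow is the exo one. On the course of the path, the path has a single stage.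

Geometry comes next. I take C8-C2. The optimised saddle point has a C8-C2 distance of 2.38 Å at the transition state. On that distance, the forecast of 2.36 Å for C8-C2 is 0.02 Å shorter than the calculated value and counts as a hit. I move to the other contact. There I find a C6-C4 distance of 2.15 Å. The forecast of 2.20 Å for C6-C4 is 0.05 Å longer than the calculated value and counts as a hit. The motion across the top is marked by a single imaginary frequency of 502i cm-1.

Now the energy. I need a convention before I name any height: barriers are counted from the separated molecules; unless something else is named they are given in electronic energy, in the gas phase, at PBE0-D3(BJ)/def2-SVP//B3LYP-D3(BJ)/def2-SVP. I want to see what the climb is made of. In the decomposition, the 18.6 kcal/mol of electronic energy to distort partner A, the 11.9 kcal/mol of electronic energy to distort partner B and the electronic interaction energy of -17.5 kcal/mol between them add up to the barrier of 13.0 kcal/mol in electronic energy above the separated molecules at B3LYP-D3(BJ)/def2-SVP in the gas phase. I also check the functional. The answer is that with the saddle point and the minima on both sides kept as optimised at B3LYP-D3(BJ)/def2-SVP, the barrier in electronic energy above the separated molecules in the gas phase comes to 13.0 kcal/mol at B3LYP-D3(BJ)/def2-SVP, 22.9 kcal/mol at B3LYP/6-31G(d), 18.9 kcal/mol at M06-2X/def2-TZVP, 17.7 kcal/mol at ωB97X-D/def2-SVP and 11.2 kcal/mol at PBE0-D3(BJ)/def2-SVP. I commit to the reference value. The calculation gives a barrier of 11.2 kcal/mol in electronic energy above the separated molecules at PBE0-D3(BJ)/def2-SVP//B3LYP-D3(BJ)/def2-SVP in the gas phase. Set against this number, the blind forecast of 22.5 kcal/mol for the barrier in electronic energy above the separated molecules at PBE0-D3(BJ)/def2-SVP//B3LYP-D3(BJ)/def2-SVP in the gas phase lies 11.3 kcal/mol over the calculated value.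

One question is left: where on the path does the saddle point sit? I need bond orders for that, and a definition for them: charges are IAO charges and bond orders are Wiberg bond orders in the IAO basis, at B3LYP-D3(BJ)/def2-SVP. I look at the two new bonds one by one. In the computed structure C8-C2 stands at 30% of its change in bond order at the transition state. Beside it, C6-C4 stands at 40% of its change in bond order. Averaged, the two forming bonds have made 35% of their change in bond order on average. As to the position, the blind forecast that the transition state would be central does not hold: the transition state is early.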